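`O=[C:1]1[CH:7]=[C:9](C(F)(F)F)[C@@H:6]1Cl`

What does it do to the opening of this four-membered ring when the group on C6 is a chloro group in one member and a trimethylsilyl group in the other? The chloro member reacts as `O=[C:1]1[CH:7]=[C:9](C(F)(F)F)[C@@H:6]1Cl>>O=[C:1]=[CH:7]/[C:9](C(F)(F)F)=[CH:6]\Cl`, and the trimethylsilyl member reacts as `C[Si](C)(C)[C@H:6]1[C:1](=O)[CH:7]=[C:9]1C(F)(F)F>>C[Si](C)(C)/[CH:6]=[C:9](/C(F)(F)F)[CH:7]=[C:1]=O`. In each, C1-C6 breaks and the ring is lost, leaving an open chain that ends in a carbon-oxygen double bond at C1. C1-C7 rises to a double bond, C9-C6 rises to a double bond, and C7-C9 drops to a single bond. The varied group sits directly on a reacting atom: C6 gives up its bond to C1 and ends doubly bonded to C9. C9 carries the trifluoromethyl group in both members.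

Three things are open. How high is the barrier with each group? What happens at the transition state around C1-C6 and on C6? Where does each path end?

The barrier comes first. Energies are given in electronic energy at ωB97M-V/def2-TZVP//B3LYP-D3(BJ)/def2-SVP in the gas phase, unless something else is named, and a barrier is counted from the minimum at the reactant end of the path. In the calculation, going from the trimethylsilyl member to the chloro member raises the barrier in electronic energy above the minimum at the reactant end of the path at ωB97M-V/def2-TZVP//B3LYP-D3(BJ)/def2-SVP in the gas phase by 9.5 kcal/mol, from 24.9 kcal/mol to 34.4 kcal/mol.

Next comes each transition state, taken bond by bond. Bond orders are Wiberg bond orders in the IAO basis and charges are IAO charges, at B3LYP-D3(BJ)/def2-SVP. As for the place of the saddle point on the path, the transition state is central in both members. The breaking bond C1-C6 joins the atom bearing the group to the carbonyl carbon C1, and it is the bond to ask about at this point. For C1-C6 and for C1, the two members are about the same in the share of its change in bond order that C1-C6 has made and the charge on C1, all at the transition state.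

That leaves the atom carrying the varied group. What charge does C6 hold at the saddle point? The charge on C6 at the transition state of the chloro member, -0.24 e, is more positive than that at the transition state of the trimethylsilyl member, -0.50 e.

Then comes the end of the path, the open chain with its new double bond C9-C6. For the two ring openings, the reaction energy in electronic energy between the minima at the two ends of the path at ωB97M-V/def2-TZVP//B3LYP-D3(BJ)/def2-SVP in the gas phase for the trimethylsilyl member, -1.5 kcal/mol, is higher than that for the chloro member, -7.1 kcal/mol.

One last pair of barriers closes the comparison: the trimethylsilyl member has a barrier of 22.8 kcal/mol in electronic energy above the minimum at the reactant end of the path at B3LYP-D3(BJ)/def2-SVP in the gas phase for the trimethylsilyl member, and the chloro member has a barrier of 31.4 kcal/mol in electronic energy above the minimum at the reactant end of the path at B3LYP-D3(BJ)/def2-SVP in the gas phase for the chloro member.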